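The bonds to make and break can be read off `Clc1cccc([C:1]#[C:2][CH2:7][O:3][CH:8]=[CH2:4])c1>>Clc1cccc([C:1]([CH2:4][CH:8]=[O:3])=[C:2]=[CH2:7])c1`: C4-C1 has to be made and O3-C7 has to be broken. The step drawn here, read from left to right, is a propargyl Claisen-type [3,3]-sigmatropic rearrangement to an allene.

The reactant, `[CH2:4]=[CH:8][O:3][CH2:7][C:2]#[C:1]c1cccc(Cl)c1`, is an open-chain ether. One side of the oxygen O3 carries a vinyl group: O3 is bonded to C8, which bears one hydrogen and is double-bonded to the terminal methylene carbon C4. The other side carries a propargyl chain: O3 is bonded to the methylene carbon C7, C7 is bonded to C2, and C2 is triple-bonded to C1. C1 bears an aryl ring, a benzene ring with a chlorine atom meta to the point of attachment. C1 and C2 bear no hydrogen. C4, C7 and C8 bear hydrogen alone beyond their bonds in the chain, and the aryl ring on C1 is the one substituent at the reacting atoms.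

The reacting atoms are C1, C2, C7, O3, C8 and C4, a chain whose two ends, C1 and C4, are unbonded in the reactant. At the saddle point these atoms form a ring of six atoms.

Four further bonds change in the same step. C8-O3 rises to a double bond. C4-C8 drops to a single bond. C7-C2 rises to a double bond. C2-C1 goes from a triple bond to a double bond. No hydrogen changes its place, and no bond of the aryl ring changes.

What is new in the product, `[CH2:7]=[C:2]=[C:1]([CH2:4][CH:8]=[O:3])c1cccc(Cl)c1`, is an aldehyde group at C8 and an allene running from C1 through C2 to the terminal methylene C7, with the aryl ring still on C1.

Counted from the reactant at its lowest located minimum; in this class one molecule passes through the saddle point; all at B3LYP-D3(BJ)/def2-SVP, geometries and harmonic frequencies too, as an ideal gas at 298.15 K and 1 atm. Added here are the changes in zero-point energy and thermal enthalpy and the entropy term, which is minus the temperature times the change in entropy. A correction of -0.8 kcal/mol leads from 29.5 kcal/mol in electronic energy to 28.7 kcal/mol in free energy. Over 177 counted reactions of the class: a median of -0.6 kcal/mol, -1.4 kcal/mol to +0.5 kcal/mol for four in five; here it lies inside that range. A margin of 1.1 kcal/mol around the electronic barrier less 0.6 kcal/mol took in at least four in five of these reactions: keep it for a further reaction. What the median correction gives here, 28.9 kcal/mol, misses the computed 28.7 kcal/mol by 0.2 kcal/mol: inside the margin.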